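In `C[BH-:1](C)[N+:8](c1cc(F)cc(F)c1)=[CH2:5]>>C[B:1](C)[N:8](c1cc(F)cc(F)c1)[CH3:5]` one bond has to be made, H1-C5, and one has to be broken, B1-H1: the hydrogen H1 leaves boron and arrives at carbon within a single molecule. The reactant is neutral overall and carries two formal charges on neighbouring atoms. B1 is a four-coordinate boron with the formal negative charge; it holds two methyl groups and H1, and its fourth bond goes to N8. N8 bears the formal positive charge and has three neighbours: B1, the methylene carbon C5, joined to it by a double bond, and a phenyl ring. That ring is attached through one of its carbons and carries a fluorine atom on each of its two meta positions, with hydrogen on the ortho and para positions. B1 and C5 are both neighbours of N8, and H1 travels between these two atoms. With H1 on it, C5 is a methyl group on N8, and C5-N8 drops to a single bond. B1 now bears no hydrogen and has three neighbours, and the formal charges on B1 and N8 are gone.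

We have computed 37 reactions of this reaction's class ourselves and counted them into a card (a summary in numbers, counted over reactions of one class); as drawn, each of them is a hydride shift from boron to carbon in the Lewis adduct of a borane and an imine; all of them start from the adduct of borane or dimethylborane and an imine of formaldehyde, and have their barrier counted from that adduct, not from the free reactants. The level is ωB97M-V/def2-TZVP//B3LYP-D3(BJ)/def2-SVP in the gas phase, the energies are electronic, and a barrier counts from the minimum at the reactant end of the path. Half of the card's barriers lie under 25.5 kcal/mol, half over it; the middle eight tenths reach from 22.3 kcal/mol to 27.5 kcal/mol. Estimating each member by the median of all the others gives a mean absolute error of 1.9 kcal/mol, and 68% of the members come out within two kcal/mol. For this reaction the estimate, the median of the other members, is 25.6 kcal/mol. The barrier that the calculation finds for this reaction is 23.3 kcal/mol. Against the card's middle eight tenths this barrier lies inside the span. The estimate stands 2.3 kcal/mol too high, which is about as large as the 1.9 kcal/mol that the card errs by on the mean. At the saddle point, H1-C5 spans 1.89 Å to 2.07 Å over the card's middle eight tenths, is estimated at 1.96 Å and calculated at 1.93 Å; B1-H1 spans 1.25 Å to 1.27 Å over the card's middle eight tenths, is estimated at 1.26 Å and calculated at 1.26 Å.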